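Start with what sits where, in the step as drawn: `CC[C@@H]1[C@@H](C=O)[C@H:8]2[CH:7]=[CH:5][C@@H:1]1[N:9]=[N:6]2>>CC[C@@H]1[C@@H](C=O)[CH:8]=[CH:7][CH:5]=[CH:1]1.[N:9]#[N:6]`. The two carbons that lose nitrogen are C1 and C8, and each carries one hydrogen. Neither holds a substituent of its own. The ethyl group sits on the ring carbon next to C1, the formyl group sits on the ring carbon next to C8, and these two substituted carbons are bonded to each other. Three bridges therefore join C1 and C8: the two nitrogens N9 and N6, the alkene carbons C5 and C7, and the pair of carbons with the substituents.

As drawn, from left to right, this step is a retro-Diels-Alder loss of dinitrogen from the bridged adduct of an azine and an alkene or allene.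

Reading the two sides against each other, two bonds break, C1-N9 and N6-C8. C1-C5 and C8-C7 each rise to a double bond, and C7-C5 drops to a single bond. N9 and N6 leave as `N#N`, and what stays behind is the six-membered ring `CC[C@H]1C=CC=C[C@@H]1C=O`, with its ethyl and formyl groups untouched.

A synthetic chemist wants to know how high the barrier to losing nitrogen is. And how far does that number differ from one level of theory to another? The saddle point and the minima on both sides were optimised at B3LYP-D3(BJ)/def2-SVP in gas phase, and every other level is a single point on those geometries. Here the level is B3LYP-D3(BJ)/def2-SVP in the gas phase, energies are told in electronic energy and a barrier is measured from the reactant at its lowest located minimum, save where something else is named.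

Take the shifts before the barriers themselves. Start with the level that shares its basis set with the optimisation. From B3LYP-D3(BJ)/def2-SVP to PBE0-D3(BJ)/def2-SVP//B3LYP-D3(BJ)/def2-SVP the barrier, counted from the reactant at its lowest located minimum, rises by 3.6 kcal/mol; both barriers are in electronic energy in the gas phase. Now come the two levels that share the other basis set. From B3LYP-D3(BJ)/def2-SVP to M06-2X/def2-TZVP//B3LYP-D3(BJ)/def2-SVP the barrier, counted from the reactant at its lowest located minimum, rises by 2.3 kcal/mol; both barriers are in electronic energy in the gas phase. From B3LYP-D3(BJ)/def2-SVP to ωB97M-V/def2-TZVP//B3LYP-D3(BJ)/def2-SVP the barrier, counted from the reactant at its lowest located minimum, rises by 3.5 kcal/mol; both barriers are in electronic energy in the gas phase.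

Now the barriers themselves, in the same order, starting from the level of the optimisation. Losing nitrogen from this adduct costs a barrier that comes to 6.5 kcal/mol above the reactant at its lowest located minimum, in electronic energy at B3LYP-D3(BJ)/def2-SVP in the gas phase. The single point with the shared basis set gives a barrier that comes to 10.1 kcal/mol above the reactant at its lowest located minimum, in electronic energy at PBE0-D3(BJ)/def2-SVP//B3LYP-D3(BJ)/def2-SVP in the gas phase. The next single point gives a barrier that comes to 8.8 kcal/mol above the reactant at its lowest located minimum, in electronic energy at M06-2X/def2-TZVP//B3LYP-D3(BJ)/def2-SVP in the gas phase. The remaining one gives a barrier that comes to 10.0 kcal/mol above the reactant at its lowest located minimum, in electronic energy at ωB97M-V/def2-TZVP//B3LYP-D3(BJ)/def2-SVP in the gas phase.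

What about the far end of the path, the ring with its two new double bonds and free nitrogen? The calculation closes the step with a reaction energy of -34.0 kcal/mol between the separate, relaxed molecules of the two sides, in electronic energy at B3LYP-D3(BJ)/def2-SVP in the gas phase. The single point with the shared basis set gives a reaction energy of -25.8 kcal/mol between the separate, relaxed molecules of the two sides, in electronic energy at PBE0-D3(BJ)/def2-SVP//B3LYP-D3(BJ)/def2-SVP in the gas phase. The next single point gives a reaction energy of -39.0 kcal/mol between the separate, relaxed molecules of the two sides, in electronic energy at M06-2X/def2-TZVP//B3LYP-D3(BJ)/def2-SVP in the gas phase. The remaining one gives a reaction energy of -37.1 kcal/mol between the separate, relaxed molecules of the two sides, in electronic energy at ωB97M-V/def2-TZVP//B3LYP-D3(BJ)/def2-SVP in the gas phase.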